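`Clc1ccc([N:8]=[N+:5]=[N-:3])cc1.C[C:7]#[CH:6]`

A: How high is the barrier for this step, and how much does that number depend on the level of theory?

B: Start with the ring of reacting atoms at the saddle point, five atoms in all: N8, N5, N3, C6 and C7, taken from the reaction `Clc1ccc([N:8]=[N+:5]=[N-:3])cc1.C[C:7]#[CH:6]>>C[c:7]1[n:8](-c2ccc(Cl)cc2)[n:5][n:3][cH:6]1`. As drawn, from left to right, this step is a 1,3-dipolar cycloaddition of an azide to an alkyne. Now read the structures slowly. In `[N-:3]=[N+:5]=[N:8]c1ccc(Cl)cc1` the three nitrogens form a chain: N8 carries the chlorophenyl group, N5 stands in the middle with a formal positive charge, and N3 is the end atom with a formal negative charge. In `[CH:6]#[C:7]C` the triple bond C7-C6 has a methyl group on C7 and a hydrogen on C6. Two bonds form: N8-C7 joins the nitrogen bearing the aryl group to the carbon bearing the methyl group, and N3-C6 joins the end nitrogen to the carbon bearing the hydrogen. In the product `Cc1cnnn1-c1ccc(Cl)cc1` the methyl group stands on the carbon next to the substituted nitrogen.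

The saddle point and the minima on both sides were optimised at B3LYP-D3(BJ)/def2-SVP, and every other level in this answer is a single point on those structures. Two questions are open. How high does the saddle point stand above the separated molecules? And how far do that figure and the reaction energy differ from one level to the next?

Unless something else is named, barriers are counted from the separated molecules and given in electronic energy, in the gas phase, at B3LYP-D3(BJ)/def2-SVP. On the optimised structures the climb comes out as a 14.3 kcal/mol barrier at B3LYP-D3(BJ)/def2-SVP in the gas phase, in electronic energy, above the separated molecules. The whole step, from the two reactants to the product, has a reaction energy of -69.5 kcal/mol at B3LYP-D3(BJ)/def2-SVP in the gas phase, in electronic energy, between the separate, relaxed molecules of the two sides.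

Now change the functional and keep the basis set, with the structures untouched. This single point gives an 18.6 kcal/mol barrier at ωB97X-D/def2-SVP//B3LYP-D3(BJ)/def2-SVP in the gas phase, in electronic energy, above the separated molecules. With B3LYP-D3(BJ)/def2-SVP as the reference, ωB97X-D/def2-SVP//B3LYP-D3(BJ)/def2-SVP gives a barrier, counted from the separated molecules, that is 4.3 kcal/mol higher, in electronic energy in the gas phase. The same single point yields a reaction energy of -76.4 kcal/mol at ωB97X-D/def2-SVP//B3LYP-D3(BJ)/def2-SVP in the gas phase, in electronic energy, between the separate, relaxed molecules of the two sides.

Then keep that functional and change the basis set, again on the same structures. The next single point gives a 21.9 kcal/mol barrier at ωB97X-D/def2-TZVP//B3LYP-D3(BJ)/def2-SVP in the gas phase, in electronic energy, above the separated molecules. With B3LYP-D3(BJ)/def2-SVP as the reference, ωB97X-D/def2-TZVP//B3LYP-D3(BJ)/def2-SVP gives a barrier, counted from the separated molecules, that is 7.6 kcal/mol higher, in electronic energy in the gas phase. For the reaction, this last single point has a reaction energy of -69.4 kcal/mol at ωB97X-D/def2-TZVP//B3LYP-D3(BJ)/def2-SVP in the gas phase, in electronic energy, between the separate, relaxed molecules of the two sides.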